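Could you take me through this step, atom by atom, and tell me how high its barrier comes out?

Gladly. Begin with the drawing and with the groups that sit on the reacting atoms: `[H]/N=[C:3](\C)[C@@H:1](O)[C:4](N)=[O:2]>>[H]/N=[C:3](\C)[O:2]/[C:4](N)=[CH:1]/O`. The steps of its class are taken from two public data sets and computed anew: those in which the same pattern of bonds between the same elements forms, breaks and changes in order.

Take the reactant one atom at a time. C1 is a stereocentre in the middle of the chain. It bears one hydrogen and a hydroxyl group, and it is joined to two carbons, C3 and C4. C3 is an imine carbon: its double bond goes to a nitrogen that carries one hydrogen, and it also holds a methyl group. C4 is the carbonyl carbon of a primary amide, so it holds an amino group and is double-bonded to O2. The molecule is therefore an imine and an amide linked through a carbon that bears a hydroxyl group. In this structure, O2 and C3 share no bond; the path between them runs through C4 and C1.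

Now set the two sides next to each other. The C1-C3 bond breaks and the C3-O2 bond forms, which takes the imine carbon off C1 and places it on the amide oxygen. In the same step, C1-C4 rises to a double bond and C4-O2 drops to a single bond. No hydrogen changes its atom. At the saddle point, the reacting atoms C1, C3, O2 and C4 form a ring of four atoms.

The product is new in two places. O2 now bridges C3 and C4, and a carbon-carbon double bond joins C1 and C4. On that double bond, C1 bears its hydroxyl group and one hydrogen, while C4 bears the amino group and O2.

Gas phase, electronic energies, barriers from the minimum at the reactant end of the path; the geometries come from B3LYP-D3(BJ)/def2-SVP. From M06-2X/def2-TZVP to ωB97M-V/def2-TZVP this step's barrier goes from 78.9 kcal/mol to 79.3 kcal/mol: by +0.4 kcal/mol. In its class, 241 steps computed alike, the same change comes to -0.4 kcal/mol in the median and to between -1.3 kcal/mol and +0.7 kcal/mol in eight of ten: this step lies inside that span. The class's median move, -0.4 kcal/mol, is small: what counts on a next step of this class computed alike is the allowance: the barrier at M06-2X/def2-TZVP with the median added came within 1.1 kcal/mol of the barrier at ωB97M-V/def2-TZVP in eight of ten or more of these steps. For this step the sum is 78.5 kcal/mol and the barrier at ωB97M-V/def2-TZVP 79.3 kcal/mol: 0.8 kcal/mol apart, within the allowance; with nothing added the two barriers lie 0.4 kcal/mol apart; this step is one of the 241 steps counted.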